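`c1ccc([C:2]#[N+:1][CH2-:7])cc1.C[N:9]=[CH2:5]>>C[N:9]1[CH2:7][N:1]=[C:2](c2ccccc2)[CH2:5]1`

`[CH:2]#[N+:1][CH2-:7].C[N:9]=[CH2:5]>>C[N:9]1[CH2:7][N:1]=[CH:2][CH2:5]1`

Taken from left to right as drawn, each of the two reactions is a 1,3-dipolar cycloaddition of a nitrile ylide to an imine.

Both reactions share the same imine on the left-hand side: methylene carbon C5 is double-bonded to N9, and N9 carries a methyl group. The other left-hand molecule is the nitrile ylide, a chain of three atoms in which C2 is triple-bonded to N1 and N1 is bonded to the methylene carbon C7. As drawn, N1 bears a positive formal charge and C7 a negative one. The right-hand side of each reaction is a single molecule with a five-membered ring, running N9, C7, N1, C2, C5 and back to N9, and it is drawn without formal charges. Two bonds form, C2-C5 and C7-N9. C5-N9 drops to a single bond, and the carbon-nitrogen triple bond of the ylide appears as a double bond in the ring. The one group that is changed sits on C2, an atom whose bonds change: the phenyl member has a phenyl group there, and the hydrogen member has a hydrogen atom. On the left-hand side, this group stands at the end of the triple bond; on the right-hand side, it stands on the ring carbon that bears the new bond to C5.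

A difference of 1.0 kcal/mol or less is too close to call; above that, the lower reaction energy is the more negative or less positive one; what is compared throughout is the electronic reaction energy at B3LYP-D3(BJ)/def2-SVP; the same structures, those optimised in the gas phase, are used in both media; right-hand side less left-hand side, taken between the separate, relaxed molecules of the two sides: that is either member's reaction energy.

For the reaction energy in the gas phase the calculation returns -64.8 kcal/mol for the phenyl member and -62.7 kcal/mol for the hydrogen member; the two differ by 2.1 kcal/mol, with the phenyl member the lower.

Taken in a conductor-like polarizable continuum model of acetonitrile, the reaction energy is -63.3 kcal/mol in the phenyl member's case and -61.0 kcal/mol in the hydrogen member's; the phenyl member's reaction energy is the lower of the two, by 2.3 kcal/mol.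

Run the hydrogen member's reaction forwards and the phenyl member's backwards, on paper: the energy of that exchange is the hydrogen member's reaction energy less the phenyl member's.

As the medium changes, the phenyl member's reaction energy shifts by +1.5 kcal/mol, the hydrogen member's by +1.7 kcal/mol; the difference reads +2.1 kcal/mol in the gas phase and +2.3 kcal/mol in the conductor-like model of acetonitrile and so changes by 0.2 kcal/mol.

For 41 counted pairs from 41 reactions of the class, signs aside, the median is 1.6 kcal/mol for a reaction energy's shift and 0.4 kcal/mol for a difference's change, and 0.8 kcal/mol bounds the change in eight pairs out of ten; for the 35 pairs that can be ranked in the gas phase, the ranking in the conductor-like model of acetonitrile is the same in 35, reversed in none and too close to call in none; this pair is one of the pairs counted for the class.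

Looking ahead to the next pair of this class, the difference in the gas phase serves as the estimate in the conductor-like model of acetonitrile, to within 0.8 kcal/mol eight times out of ten; in 35 of the 35 ranked pairs the lower member stays the same; single reaction energies are shifted at least twice as much, 1.6 kcal/mol against 0.4 kcal/mol in the median; the 0.8 kcal/mol reflects how the differences scatter, not how accurate the continuum model is.

Carried over unchanged, this pair's difference would be off by 0.2 kcal/mol, within the 0.8 kcal/mol allowed; in the gas phase as in the conductor-like model of acetonitrile, the lower reaction energy belongs to the phenyl member.

How often such an estimate holds was counted on some computed cases of the class; for further cases it may hold less often.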